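`C/[CH:3]=[CH:9]/[CH:1]=[CH2:5].C/[N:6]=[CH:4]/c1cccnc1`

The ring in which the bonds change has six atoms, C3, C9, C1, C5, N6 and C4, and all of them can be found in the drawn reaction `C/[CH:3]=[CH:9]/[CH:1]=[CH2:5].C/[N:6]=[CH:4]/c1cccnc1>>C[C@@H:3]1[CH:9]=[CH:1][CH2:5][N:6](C)[C@@H:4]1c1cccnc1`. Four of them belong to the diene `[CH2:5]=[CH:1]/[CH:9]=[CH:3]/C`: the chain runs from C3, which carries a methyl group, through C9 and C1 to the methylene end C5. The other two belong to `C/[N:6]=[CH:4]/c1cccnc1`, where C4 carries a pyridine ring through one of its carbons, N6 carries a methyl group, and a double bond joins the two. The step drawn here, read from left to right, is a hetero-Diels-Alder reaction of a diene with a heterodienophile. Two bonds form, C3-C4 and C5-N6. C9-C1 rises to a double bond. C3-C9 and C1-C5 drop to single bonds, and C4-N6 drops to a single bond as well. The product is therefore a ring of five carbons and one nitrogen, with the methyl group and the pyridine ring on the neighbouring ring carbons C3 and C4, and with its double bond between C9 and C1. The transition state of this step is endo.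

Three questions about the barrier are open. How high is the saddle point? From which starting point is that height counted? How far does the figure move when the same structures are treated at other levels? Energies are given in electronic energy at ωB97M-V/def2-TZVP//B3LYP-D3(BJ)/def2-SVP in the gas phase and a barrier is counted from the separated molecules, unless something else is named. The calculation gives a barrier of 25.7 kcal/mol at ωB97M-V/def2-TZVP//B3LYP-D3(BJ)/def2-SVP in the gas phase, in electronic energy, above the separated molecules.

The separated molecules are one possible zero. The reactant end of the path is another: a minimum in which the two partners lie together as a complex. The same saddle point has a barrier of 28.3 kcal/mol at ωB97M-V/def2-TZVP//B3LYP-D3(BJ)/def2-SVP in the gas phase, in electronic energy, above the complex of the two partners. The gap between the two zeros has a figure of its own: counted from the complex of the two partners the barrier in electronic energy at B3LYP-D3(BJ)/def2-SVP in the gas phase is 3.8 kcal/mol higher than counted from the separated molecules. One caution: in a basis of this size each partner borrows the other's basis functions once the two are close, which lowers the complex and the transition state by a few kcal/mol against the separated molecules (basis-set superposition).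

The level of theory is the next thing to vary. Saddle point and minima keep their geometries, and the energy evaluation on them changes. Side by side, the barrier in electronic energy above the separated molecules in the gas phase, always with the saddle point and the minima on both sides as optimised at B3LYP-D3(BJ)/def2-SVP, comes to 18.5 kcal/mol at B3LYP-D3(BJ)/def2-SVP, 21.9 kcal/mol at M06-2X/6-31G(d), 24.4 kcal/mol at ωB97X-D/6-311+G(d,p), 22.1 kcal/mol at ωB97X-D/def2-SVP and 25.7 kcal/mol at ωB97M-V/def2-TZVP. Each figure also has a shift of its own. Going from B3LYP-D3(BJ)/def2-SVP to M06-2X/6-31G(d)//B3LYP-D3(BJ)/def2-SVP, in electronic energy in the gas phase, raises the barrier, counted from the separated molecules, by 3.4 kcal/mol. In the same way, going from B3LYP-D3(BJ)/def2-SVP to ωB97X-D/def2-SVP//B3LYP-D3(BJ)/def2-SVP, in electronic energy in the gas phase, raises the barrier, counted from the separated molecules, by 3.6 kcal/mol. The third comparison runs alike: going from B3LYP-D3(BJ)/def2-SVP to ωB97X-D/6-311+G(d,p)//B3LYP-D3(BJ)/def2-SVP, in electronic energy in the gas phase, raises the barrier, counted from the separated molecules, by 5.9 kcal/mol.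

Where does the step lead once the ring has closed? The ring closure comes with a -19.4 kcal/mol reaction energy at B3LYP-D3(BJ)/def2-SVP in the gas phase, in electronic energy, between the minima at the two ends of the path. The path ends with a -22.1 kcal/mol reaction energy at ωB97M-V/def2-TZVP//B3LYP-D3(BJ)/def2-SVP in the gas phase, in electronic energy, between the minima at the two ends of the path.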